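`CC(C)(C)O[C:8]([S:2][CH2:5][CH:6]=[CH2:1])=[CH2:7]>>CC(C)(C)O[C:8](=[S:2])[CH2:7][CH2:1][CH:6]=[CH2:5]`

`CC(C)(C)[C:8]([S:2][CH2:5][CH:6]=[CH2:1])=[CH2:7]>>CC(C)(C)[C:8](=[S:2])[CH2:7][CH2:1][CH:6]=[CH2:5]`

Read from left to right, both reactions drawn here are of one class: each is a Claisen-type [3,3]-sigmatropic rearrangement of an allyl vinyl or allyl aryl ether, sulfide or amine.

The single change between the two structures stands on C8: the tert-butoxy member bears a tert-butoxy group there, attached through its oxygen atom, and the tert-butyl member bears a tert-butyl group, attached through its quaternary carbon atom. Each reactant is an allyl vinyl sulfide. The sulfur atom S2 carries the allyl chain at C5, and that chain runs on through C6 to the terminal methylene carbon C1. S2 is also bonded to C8, which is doubly bonded to the terminal methylene carbon C7. The six atoms S2, C5, C6, C1, C7 and C8 are the reacting atoms in both members. The new bond C7-C1 forms and S2-C5 breaks. C8-S2 rises to a double bond and C7-C8 drops to a single bond, so the changed group sits on a reacting atom, one whose double bond moves from C7 to S2. C5-C6 rises to a double bond and C6-C1 drops to a single bond. The tert-butoxy member's product is a thionoester and the tert-butyl member's a thioketone, each with a chain through C7 and C1 that ends in a terminal alkene.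

Both members' barriers are counted from the reactant at its lowest located minimum; which barrier is the lower is said only for gaps over 1.0 kcal/mol; both levels use one set of geometries, optimised at B3LYP-D3(BJ)/def2-SVP; the kind of energy and the medium stay the same throughout: electronic energy, in the gas phase.

At M06-2X/def2-TZVP the barrier is 21.6 kcal/mol for the tert-butoxy member and 24.3 kcal/mol for the tert-butyl member; the tert-butoxy member's is the lower by 2.7 kcal/mol.

For the tert-butoxy member the barrier at ωB97M-V/def2-TZVP is 23.0 kcal/mol, for the tert-butyl member it is 25.9 kcal/mol: the two lie 2.9 kcal/mol apart, and the tert-butoxy member has the lower barrier.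

Between M06-2X/def2-TZVP and ωB97M-V/def2-TZVP the two barriers move by +1.4 kcal/mol (the tert-butoxy member) and +1.6 kcal/mol (the tert-butyl member); with its sign, as the tert-butyl member's barrier less the tert-butoxy member's, the gap reads +2.7 kcal/mol and then +2.9 kcal/mol: a move of 0.2 kcal/mol.

Among 1,459 counted pairs that 1,490 reactions of the class form, the sizes of the moves have these medians: 1.2 kcal/mol for a barrier, 0.2 kcal/mol for a gap; for eight of ten gaps the move is 0.4 kcal/mol or less; of the 820 pairs whose gap is called at M06-2X/def2-TZVP, the order at ωB97M-V/def2-TZVP is the same in 753, the reverse in none and too close to call in 67; this pair is among those counted.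

Turning to a further pair of the class, the gap at ωB97M-V/def2-TZVP is estimated as the gap at M06-2X/def2-TZVP, plus or minus 0.4 kcal/mol in eight cases of ten; against a gap's 0.2 kcal/mol, a barrier's own median move is 1.2 kcal/mol: twice as much or more; none of these numbers says how accurate either level is.

With 0.2 kcal/mol, the move of this pair's gap lies within the allowance of 0.4 kcal/mol; and the order stands: the lower barrier is the tert-butoxy member's at M06-2X/def2-TZVP and at ωB97M-V/def2-TZVP.

How often such an estimate holds was counted on some computed cases of the class; for further cases it may hold less often.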